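Right, bonds. In `Clc1ccccc1[N:9]=[N+:4]=[N-:7].CO/[CH:8]=[CH:1]/C#N>>CO[C@@H:8]1[N:7]=[N:4][N:9](c2ccccc2Cl)[C@H:1]1C#N` I see N9-C1 form and N7-C8 form, in the same step. N9-N4 drops to a single bond. C1-C8 drops to a single bond. C1 carries the cyano group and C8 carries the methoxy group. N9 carries the aryl ring, and N7 is the terminal nitrogen of the azide. The new ring holds C1, C8, N7, N4 and N9: five atoms.

That drawing is the 2-chlorophenyl member. The 3-chlorophenyl member starts from `Clc1cccc([N:9]=[N+:4]=[N-:7])c1` and the same partner, `CO/C=C/C#N`. Only the chlorine has moved. N9 gains a bond in this step, and the aryl ring hangs on N9. In the 2-chlorophenyl member the chlorine stands on the ring carbon next to the one bound to N9. In the 3-chlorophenyl member one ring carbon lies between the two. The chlorine sits on no reacting atom in either member.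

What does this shift do to the barrier? Does it reach N9-C1, on the atom carrying the ring? Does it reach N7-C8, at the other end of the azide? Does it touch where the step ends?

I need my frame in place now. The setting, unless another is named: electronic energy, ωB97M-V/def2-TZVP//B3LYP-D3(BJ)/def2-SVP, the gas phase, with a barrier measured from the separated molecules. I take the two barriers next. Going from the 3-chlorophenyl member to the 2-chlorophenyl member lowers the barrier in electronic energy above the separated molecules at ωB97M-V/def2-TZVP//B3LYP-D3(BJ)/def2-SVP in the gas phase by 2.6 kcal/mol, from 25.5 kcal/mol to 22.9 kcal/mol.

Now the transition states, one member at a time. In each, the reacting atoms form a ring of five atoms. The chlorine-bearing ring hangs on N9. The bond I ask about next is N9-C1, with N7-C8 beside it. How long are they? In the calculation, N7-C8 at the transition state of the 2-chlorophenyl member, 2.01 Å, is shorter than N9-C1, 2.10 Å. Turning to the other member, N7-C8 at the transition state of the 3-chlorophenyl member, 2.03 Å, is shorter than N9-C1, 2.10 Å.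

I also want to know how far the two new bonds have come, and how evenly. Bond orders are Wiberg bond orders in the IAO basis, at B3LYP-D3(BJ)/def2-SVP. Laid next to each other, the two members are about the same in the N9-C1 distance, the N7-C8 distance, the mean share of their change in bond order that the two forming bonds have made and the synchronicity, all at the transition state.

Then the end of the path. Each product holds the five-membered ring, with N7 bound to C8 and N9 bound to C1. How do the two reaction energies stand? The reaction energy in electronic energy between the separate, relaxed molecules of the two sides at ωB97M-V/def2-TZVP//B3LYP-D3(BJ)/def2-SVP in the gas phase for the 2-chlorophenyl member, -23.2 kcal/mol, is lower than that for the 3-chlorophenyl member, -21.2 kcal/mol.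

One check remains, on the geometry's own level. There, the barrier in electronic energy above the separated molecules at B3LYP-D3(BJ)/def2-SVP in the gas phase for the 2-chlorophenyl member, 18.5 kcal/mol, is lower than that for the 3-chlorophenyl member, 19.8 kcal/mol.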